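`c1coc(C[C:1](Cc2ncco2)=[O+:7][O-:6])n1`

C1-O6 has to be made and C1-O7 drops to a single bond in the reaction `c1coc(C[C:1](Cc2ncco2)=[O+:7][O-:6])n1>>c1coc(C[C:1]2(Cc3ncco3)[O:6][O:7]2)n1`. The step drawn here, read from left to right, is a closure of a carbonyl oxide to a dioxirane. In the reactant, C1 has three neighbours: O7, through a double bond, and two methylene carbons, through single bonds. O7 bears a formal positive charge and has one further neighbour, the terminal oxygen O6, which bears a formal negative charge. The two methylene groups are alike as drawn: each links C1 to an oxazole ring, a five-membered ring of three carbons, one oxygen and one nitrogen, attached through the carbon that lies between the ring oxygen and the ring nitrogen. C1 bears no hydrogen, and each methylene carbon bears two. O6 is joined to C1 through O7, so a bond between them closes a ring. The product holds a new three-membered ring of one carbon and two oxygen atoms. In it, C1 bears O6, O7 and the two methylene carbons, each by a single bond, and O6 and O7 carry no formal charge. Electronic energies in the gas phase, barriers from the reactant at its lowest located minimum; both levels on geometries from B3LYP-D3(BJ)/def2-SVP. Between M06-2X/def2-TZVP and ωB97M-V/def2-TZVP this step's barrier moves by -2.4 kcal/mol: from 23.8 kcal/mol to 21.4 kcal/mol. The moves of 32 steps computed alike in its class have the median -2.5 kcal/mol; between -2.8 kcal/mol and -2.3 kcal/mol fall eight of ten moves: this step lies inside that span. For a next step of this class computed alike, add the class's median to its barrier at M06-2X/def2-TZVP and allow 0.3 kcal/mol either way for the barrier at ωB97M-V/def2-TZVP: the sum lay that near in eight of ten or more of the steps counted. Taken as it is, this step's barrier at M06-2X/def2-TZVP misses the one at ωB97M-V/def2-TZVP by 2.4 kcal/mol; the sum with the median, 21.3 kcal/mol, is 0.1 kcal/mol off, within the allowance. This step is one of the 32 steps counted.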